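In the reaction as drawn, `C[N:8](N)[CH2:3][CH2:9][C:2](=O)O>>[CH2:9]=[CH2:3].C[N:8](N)[C:2](=O)O`, the nitrogen N8 carries a methyl group and an amino group, and C2 is the carbon of a carboxylic acid group, bearing a doubly bonded oxygen and a hydroxyl group. A class here gathers steps in which the same bonds change; in this step a carbon-nitrogen bond forms, a carbon-carbon bond breaks, a carbon-nitrogen bond breaks and a carbon-carbon single bond becomes a double bond; its fellow members are steps that start from one molecule, from two public data sets, recomputed here. Of a structure only the changing bonds, and which of them have an atom in common, decide on membership; 10 non-hydrogen atoms is the largest member's size. The reactant `C[N:8](N)[CH2:3][CH2:9][C:2](=O)O` is an open-chain carboxylic acid with a substituted hydrazine unit at the far end of its chain, and it is drawn neutral, as are both products. Two methylene carbons, C3 and C9, each with two hydrogens, link N8 to C2. N8 is bonded to C3, C3 to C9 and C9 to C2, so the four reacting atoms lie along one unbranched chain. One molecule gives two in this step. C3-N8 breaks at one end of the two-carbon link, and C9-C2 breaks at the other. C3-C9 rises to a double bond, which makes the link into ethene, `[CH2:9]=[CH2:3]`. N8-C2 forms, which gives the carbamic acid `C[N:8](N)[C:2](=O)O`, whose nitrogen N8 is now bonded directly to the acid carbon C2. At the saddle point, the reacting atoms N8, C3, C9 and C2 form a ring of four atoms. Electronic energies in the gas phase, barriers from the minimum at the reactant end of the path; both levels on geometries from B3LYP-D3(BJ)/def2-SVP. +3.5 kcal/mol: by so much this step's barrier moves from B3LYP-D3(BJ)/def2-SVP, 64.8 kcal/mol, to ωB97M-V/def2-TZVP, 68.3 kcal/mol. That move has a median of +3.8 kcal/mol in its class (419 steps computed alike) and runs from +0.7 kcal/mol to +7.7 kcal/mol in eight of ten: this step lies inside that span. The class moves by +3.8 kcal/mol in the median, by less than its allowance; on a single step the median may help or not; for a next step of this class computed alike, add the class's median to its barrier at B3LYP-D3(BJ)/def2-SVP and allow 3.9 kcal/mol either way for the barrier at ωB97M-V/def2-TZVP: the sum lay that near in eight of ten or more of the steps counted. With nothing added this step's barriers at B3LYP-D3(BJ)/def2-SVP and at ωB97M-V/def2-TZVP lie 3.5 kcal/mol apart; the class's median added gives a sum of 68.6 kcal/mol, 0.3 kcal/mol away: within the allowance. The 419 steps counted include this step.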